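How close can somebody get to this barrier and this transition state from the structures alone?

Let us begin with what the forecaster could see, and what it could not. It had the drawn reaction in front of it: `C=CC[N+:9](=[CH2:6])[O-:7].CN(C)/[CH:5]=[CH:8]/C#N>>C=CC[N:9]1[CH2:6][C@@H:8](C#N)[C@H:5](N(C)C)[O:7]1`. It also knew which bonds change, the level and the medium. Every number of the calculation stayed hidden from it.

The step drawn here, read from left to right, is a 1,3-dipolar cycloaddition of a nitrone to an alkene.

Partner A is `C=CC[N+:9](=[CH2:6])[O-:7]`, which bears C6, O7 and N9, and partner B is `CN(C)/[CH:5]=[CH:8]/C#N`, which bears C5 and C8.

Read the drawing slowly. C6 and O7 are the two ends of the dipole, with N9 between them. N9 carries the formal positive charge and the allyl group, and O7 carries the formal negative charge. C6 is a bare methylene end. On the alkene, C5 bears the dimethylamino group and C8 bears the cyano group. C6-C8 and O7-C5 are the new bonds, and they close a five-membered ring. C6-N9 drops to a single bond, and C8-C5 drops to a single bond.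

The forecaster reasoned that the amino group would push electron density onto C8. It reasoned that C8 would be the nucleophilic carbon and that C5 would be the electrophilic one. The forecaster expected C8 to reach for the electrophilic C6 and O7 to complete the ring at C5. It thought that the C6-C8 contact would carry the interaction. That bond should therefore be short at the transition state, and the forecaster expected O7-C5 to be clearly longer. The forecaster reasoned that conjugation between the amino and cyano groups would be partly broken on the way up, and that the match between the alkene and C6 would ease the climb. The forecaster inferred a figure for the barrier from these opposing effects. The forecaster concluded that the transition state would be central.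

Now let us take the calculation one item at a time. The path runs in one stage. Its saddle point carries a single imaginary frequency of 390i cm-1.

For the new carbon-carbon bond, the yardstick is C6-C8 measuring 1.54 Å at the product end of the path. The optimised structure has C6-C8 measuring 2.09 Å at the transition state. The forecast of 2.12 Å for C6-C8 proved 0.03 Å too long, which counts as a hit.

The carbon-oxygen bond has its own yardstick, O7-C5 measuring 1.46 Å at the product end of the path. The same structure holds O7-C5 measuring 2.13 Å at the transition state. The forecast of 2.42 Å for O7-C5 proved 0.29 Å too long.

Lengths are one way to judge a bond, and bond orders are another. By bond order is meant the Wiberg bond order in the IAO basis, by charge the IAO charge, at B3LYP-D3(BJ)/def2-SVP. The bond order of C6-C8 at the transition state, 0.45, is larger than that of O7-C5, 0.33. The ring bonds inherited from the partners stand at a C6-N9 bond order of 1.34 at the transition state, a C8-C5 bond order of 1.26 and an N9-O7 bond order of 1.14. C6-C8 has covered 47% of the way to its product bond order, and O7-C5 has covered 36% of the way to its product bond order. The two forming bonds have made 42% of their change in bond order on average. The blind forecast that the transition state would be central holds: the transition state is central.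

Next come the orbitals of the two partners, where the gap from the HOMO of partner B to the LUMO of partner A at B3LYP-D3(BJ)/def2-SVP, 5.2 eV, is smaller than the gap from the HOMO of partner A to the LUMO of partner B at B3LYP-D3(BJ)/def2-SVP, 5.6 eV. Charge between the partners is the companion question, and here partner B has given up 0.07 e of charge at the transition state, while partner A has taken up 0.07 e of charge at the transition state.

That leaves the energies. What follows is electronic energy at ωB97M-V/def2-TZVP on geometries from B3LYP-D3(BJ)/def2-SVP in the gas phase, with each barrier counted from the complex of the two partners, wherever nothing else is named. The path computed for this step runs through the exo saddle point. Across the whole step, the calculation gives a reaction energy of -15.6 kcal/mol in electronic energy between the minima at the two ends of the path at ωB97M-V/def2-TZVP//B3LYP-D3(BJ)/def2-SVP in the gas phase. Now look at the cost of reshaping the partners against what they gain from each other. The 19.0 kcal/mol of electronic energy to distort partner A, the 13.7 kcal/mol of electronic energy to distort partner B and the electronic interaction energy of -25.1 kcal/mol between them add up to the barrier of 7.6 kcal/mol in electronic energy above the separated molecules at B3LYP-D3(BJ)/def2-SVP in the gas phase. The main figure for this step is a 23.7 kcal/mol barrier in electronic energy above the complex of the two partners at ωB97M-V/def2-TZVP//B3LYP-D3(BJ)/def2-SVP in the gas phase. The blind forecast of 14.5 kcal/mol for the barrier in electronic energy above the complex of the two partners at ωB97M-V/def2-TZVP//B3LYP-D3(BJ)/def2-SVP in the gas phase proved 9.2 kcal/mol too low.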